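`Cc1c[c:10]([CH:8]2[CH2:4][CH2:2][N:1]([C:3](c3ccc([N+](=O)[O-])cc3)=[O:9])[CH2:7][CH2:6]2)n(-c2ccc(S(=O)(=O)[NH2:5])cc2)n1`

A: On both sides of this step the same atoms keep the same neighbours, with the nitrobenzoyl group on N1 and the pyrazole on C8.

`Cc1c[c:10]([CH:8]2[CH2:4][CH2:2][N:1]([C:3](c3ccc([N+](=O)[O-])cc3)=[O:9])[CH2:7][CH2:6]2)n(-c2ccc(S(=O)(=O)[NH2:5])cc2)n1`

B: No bond forms or breaks: this is a piperidine ring leaving its chair.

A: Read the moving atoms for me.

B: They run C6-C7-N1-C2-C4-C8, and C8 joins C6 to close the ring. N1 carries C3, which holds O9 and a nitrophenyl ring. C8 carries C10 of the pyrazole, and a nitrogen of that pyrazole carries a phenyl ring with the sulfonamide, whose nitrogen holds H5. The geometries and energies were produced by OrbMol v2, which is a neural network potential.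

A: First the forecast, drawn from the picture and the motion alone.

B: The forecaster reasoned that N1, an amide nitrogen conjugated with the carbonyl on C3, already sat almost flat, so one ring centre lay near the shape wanted at the top of the barrier. That, the forecaster judged, spared some eclipsing and put the barrier a little below that of cyclohexane. The amide plane was pictured as staying intact, with the nitrobenzoyl group merely tilting against the hydrogens on C2 and C7. At the far end the pyrazole was kept pointing outward throughout, free of any serious axial clash, though eclipsing around C8 was thought to give back part of the saving. The pyrazole, crowded by its aryl sulfonamide, was allowed only a little rotation to relieve this. The sulfonamide, the methyl and the nitro group were taken as remote spectators, and no hydrogen bond from H5 was thought to form or break. The twist-boat was placed well above the chair.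

A: What did the calculation find for the ring?

B: C10 on C8 is equatorial in the starting chair. From the chair the ring goes over to a twist-boat. C10-C8 turns as well on the way.

A: What happens at N1?

B: The total of the bond angles around N1 goes from about 355° in the chair to 359° at the top of the barrier and to about 355° in the twist-boat. At the top of the barrier the tilt about N1-C3, counted from flat, comes to about 0°.

A: And where does H5 go?

B: The contact H5···O9 moves from 7.6 Å in the chair to 5.5 Å at the top of the barrier and to 2.0 Å in the twist-boat. The guess that no hydrogen bond from H5 would form did not hold.

A: What does the step cost?

B: The measure is gas-phase electronic energy, from the starting form. The calculation shows a climb of 7.5 kcal/mol to the saddle point. The path was followed from one starting conformer. The forecast of 10.0 kcal/mol for the barrier turned out 2.5 kcal/mol too high. The potential approximates ωB97M-V in def2-TZVPD.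

A: How do the two ends of the step compare?

B: End minus start is 0.4 kcal/mol, too little to call one the lower. At this level the twist-boat lies closer in energy to the starting chair than was forecast.

A: What lies past the twist-boat?

B: The step ends before the other chair, which was not calculated.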